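Which bonds have to be made and broken in `[CH3:6][OH:8].CCC/[N:4]=[CH:2]/c1ccccc1>>[CH2:6]=[O:8].CCC[NH:4][CH2:2]c1ccccc1`, and what stands at the reacting atoms? The step drawn here, read from left to right, is an uncatalysed transfer of two hydrogens from an alcohol to an imine.

The bonds to be made are H6-C2 and H8-N4. The bonds to be broken are H6-C6 and O8-H8. H6 passes from carbon to carbon, and H8 passes from oxygen to nitrogen.

The alcohol is methanol, `[CH3:6][OH:8]`. Its one carbon, C6, carries three hydrogens, H6 among them, and is joined to O8, which carries H8. The two unnamed hydrogens on C6 stay on that atom.

The imine is `CCC/[N:4]=[CH:2]/c1ccccc1`, with its double bond between C2 and N4. C2 carries a phenyl ring, a ring of six carbons as drawn, and one unnamed hydrogen that stays in place. N4 carries an unbranched propyl group and, as drawn, no hydrogen. The propyl group and the phenyl ring stand trans across C2-N4. Neither of these two groups has a bond that changes. As drawn, no bond joins the two molecules, and no third species stands in the equation.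

Two further bonds change their order. C6-O8 rises to a double bond. C2-N4 drops to a single bond.

The products are formaldehyde, `[CH2:6]=[O:8]`, and the secondary amine `CCC[NH:4][CH2:2]c1ccccc1`. In formaldehyde, C6 bears two hydrogens and O8 bears none. In the amine, C2 now bears two hydrogens, the phenyl ring and N4, while N4 bears the former H8, the propyl group and C2.

Counted from the separated molecules; in this class two molecules meet at the saddle point; all at B3LYP-D3(BJ)/def2-SVP in the gas phase, the geometries and harmonic frequencies too. Vibrations keep half a quantum each even at absolute zero: the zero-point energy; its change on the way to the saddle point goes into the barrier. 20.5 kcal/mol in electronic energy, 19.1 kcal/mol with zero-point energy: a correction of -1.4 kcal/mol. Four in five of 76 counted reactions of the class show a correction from -2.0 kcal/mol to -0.7 kcal/mol, median -1.3 kcal/mol. Among these reactions a correction of -1.3 kcal/mol brought the electronic barrier to the one with zero-point energy, within a margin of 0.7 kcal/mol, in at least four cases in five. Here: 19.2 kcal/mol with the median correction, 19.1 kcal/mol by the calculation: 0.1 kcal/mol apart, inside the margin. On the same geometries the more reliable ωB97M-V/def2-TZVP gives this step an electronic barrier of 30.8 kcal/mol.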